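`COC(=O)[N-:9][N+:6](C)=[CH2:7].C[C:5]#[C:3]C(F)F`

Two bonds have to be made in this reaction, C7-C5 and N9-C3: `COC(=O)[N-:9][N+:6](C)=[CH2:7].C[C:5]#[C:3]C(F)F>>COC(=O)[N:9]1[N:6](C)[CH2:7][C:5](C)=[C:3]1C(F)F`. C7-N6, drawn double, drops to a single bond, and C5-C3, drawn triple, ends as a double bond. In the left-hand partner, N9 carries the negative charge and the ester group, N6 carries the positive charge and a methyl group, and C7 is a methylene end. In the alkyne, C5 bears a methyl group and C3 bears the difluoromethyl group. N9 ends up joined to C3, and C7 ends up joined to C5. The product contains a five-membered ring.

The step drawn here, read from left to right, is a 1,3-dipolar cycloaddition of an azomethine imine to an alkyne.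

How high is the climb to the saddle point between these two ends? And how far does that figure move with the kind of energy, with the method and with the surrounding medium?

One convention comes in here: unless the sentence names something else, read every energy as electronic energy at ωB97M-V/def2-TZVP on geometries from B3LYP-D3(BJ)/def2-SVP in the gas phase and every barrier as measured from the complex of the two partners. On that footing, the step has to cross a barrier that comes to 13.3 kcal/mol above the complex of the two partners, in electronic energy at ωB97M-V/def2-TZVP//B3LYP-D3(BJ)/def2-SVP in the gas phase.

Now the kind of energy changes, one term at a time. Zero-point energy brings a barrier that comes to 13.8 kcal/mol above the complex of the two partners, in electronic energy with zero-point energy at ωB97M-V/def2-TZVP//B3LYP-D3(BJ)/def2-SVP in the gas phase. Enthalpy brings a barrier that comes to 12.8 kcal/mol above the complex of the two partners, in enthalpy at ωB97M-V/def2-TZVP//B3LYP-D3(BJ)/def2-SVP in the gas phase.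

The next quantity is the one that enters the rate of a step: the height of the transition state over the starting minimum, with all thermal motion counted in.

For this cycloaddition, the calculation arrives at a barrier that comes to 16.2 kcal/mol above the complex of the two partners, in free energy (harmonic, 1 atm) at ωB97M-V/def2-TZVP//B3LYP-D3(BJ)/def2-SVP in the gas phase. The other standard state gives a barrier that comes to 16.2 kcal/mol above the complex of the two partners, in free energy (harmonic, 1 M) at ωB97M-V/def2-TZVP//B3LYP-D3(BJ)/def2-SVP in the gas phase. A separate treatment of the low modes gives a barrier that comes to 15.1 kcal/mol above the complex of the two partners, in free energy (low modes after Grimme, 1 atm) at ωB97M-V/def2-TZVP//B3LYP-D3(BJ)/def2-SVP in the gas phase, and its companion for the other standard state is a barrier that comes to 15.1 kcal/mol above the complex of the two partners, in free energy (low modes after Grimme, 1 M) at ωB97M-V/def2-TZVP//B3LYP-D3(BJ)/def2-SVP in the gas phase.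

Now swap the method: level after level on the same structures (the saddle point and the minima on both sides, from B3LYP-D3(BJ)/def2-SVP), the barrier in electronic energy above the complex of the two partners in the gas phase reads 10.6 kcal/mol at B3LYP-D3(BJ)/def2-SVP, 10.4 kcal/mol at B3LYP-D3(BJ)/6-31G(d), 12.4 kcal/mol at M06-2X/6-31G(d) and 13.3 kcal/mol at ωB97M-V/def2-TZVP. Each of the two levels on the smaller basis can then be held against the starting one. For the first pairing, in electronic energy in the gas phase, the change from B3LYP-D3(BJ)/def2-SVP to B3LYP-D3(BJ)/6-31G(d)//B3LYP-D3(BJ)/def2-SVP moves the barrier, counted from the complex of the two partners, by 0.2 kcal/mol: the two values count as about the same. For the second, in electronic energy in the gas phase, the change from B3LYP-D3(BJ)/def2-SVP to M06-2X/6-31G(d)//B3LYP-D3(BJ)/def2-SVP raises the barrier, counted from the complex of the two partners, by 1.8 kcal/mol.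

Last comes the surrounding medium, with each of two solvents in each of two continuum models. The barrier, counted from the complex of the two partners, rises by 2.2 kcal/mol on the way from the gas phase into a conductor-like polarizable continuum model of acetonitrile, at B3LYP-D3(BJ)/def2-SVP, in electronic energy, and the barrier, counted from the complex of the two partners, rises by 2.0 kcal/mol on the way from the gas phase into the SMD (solvation model based on density) continuum model of acetonitrile, at B3LYP-D3(BJ)/def2-SVP, in electronic energy. The barrier, counted from the complex of the two partners, rises by 1.1 kcal/mol on the way from the gas phase into a conductor-like polarizable continuum model of toluene, at B3LYP-D3(BJ)/def2-SVP, in electronic energy, and the barrier, counted from the complex of the two partners, moves by 0.9 kcal/mol on the way from the gas phase into the SMD (solvation model based on density) continuum model of toluene, at B3LYP-D3(BJ)/def2-SVP, in electronic energy: the two values count as about the same.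

Where does the step lead, once the ring is closed? The path ends with a reaction energy that comes to -55.9 kcal/mol between the minima at the two ends of the path, in electronic energy at B3LYP-D3(BJ)/def2-SVP in the gas phase. The calculation also has a reaction energy that comes to -57.2 kcal/mol between the minima at the two ends of the path, in electronic energy at ωB97M-V/def2-TZVP//B3LYP-D3(BJ)/def2-SVP in the gas phase.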